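`[H]/[C-:6]=[C:9]1\CNC(C)=[NH+:4]1`

I start with the ring in which the bonds change: at the saddle point the reacting atoms form a ring of five atoms. N4 and C9 both belong to it. C6 hangs outside, joined to C9.

I write the step down. `[H]/[C-:6]=[C:9]1\CNC(C)=[NH+:4]1>>[H]/[N:4]=C(\C)NC[C:9]#[CH:6]`

I read the reactant, `[H]/[C-:6]=[C:9]1\CNC(C)=[NH+:4]1`. N4 carries the positive formal charge and a hydrogen. C6 carries the negative formal charge and one hydrogen. C6 is drawn with a double bond to C9. C9 is bonded to N4 and to a methylene group.

Now the product, `[H]/[N:4]=C(\C)NC[C:9]#[CH:6]`. It is an open chain. N4 is neutral and keeps its hydrogen. C9 and C6 are drawn with a triple bond, and C6 is the end of the chain.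

So what must happen? N4-C9 breaks. That opens the cycle. Both formal charges are gone in the product. I commit to that reading and move on.

The geometries were found at B3LYP-D3(BJ)/def2-SVP in the gas phase. The other two levels are single points on those geometries.

Before any energy I fix the convention: energies are given in electronic energy at B3LYP-D3(BJ)/def2-SVP in the gas phase, unless something else is named, and a barrier is counted from the minimum at the reactant end of the path.

What is open? How high is the climb to the saddle point? How much does that number move when the dispersion term is taken away? How much does it move on going to the other level?

I take the shifts before the barriers. On the dispersion term the calculation says that at B3LYP-D3(BJ)/def2-SVP, in electronic energy, the D3(BJ) dispersion term moves the barrier, counted from the minimum at the reactant end of the path, by 0.1 kcal/mol, which counts as about the same.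

Next the change of level. Here the calculation finds that in electronic energy in the gas phase, the change from B3LYP-D3(BJ)/def2-SVP to M06-2X/def2-TZVP//B3LYP-D3(BJ)/def2-SVP moves the barrier, counted from the minimum at the reactant end of the path, by 0.0 kcal/mol, which counts as about the same.

Now the barriers themselves. The calculation gives this result: with the saddle point and the minima on both sides kept as optimised at B3LYP-D3(BJ)/def2-SVP, the barrier in electronic energy above the minimum at the reactant end of the path in the gas phase comes to 7.2 kcal/mol at B3LYP-D3(BJ)/def2-SVP, 7.0 kcal/mol at B3LYP/def2-SVP and 7.1 kcal/mol at M06-2X/def2-TZVP.

What remains is where the path ends. For the geometry's own level the calculation gives a reaction energy in electronic energy between the minima at the two ends of the path at B3LYP-D3(BJ)/def2-SVP in the gas phase that comes to -27.1 kcal/mol.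

Next in line, the calculation gives a reaction energy in electronic energy between the minima at the two ends of the path at B3LYP/def2-SVP//B3LYP-D3(BJ)/def2-SVP in the gas phase that comes to -28.1 kcal/mol.

For the third level the calculation gives a reaction energy in electronic energy between the minima at the two ends of the path at M06-2X/def2-TZVP//B3LYP-D3(BJ)/def2-SVP in the gas phase that comes to -31.3 kcal/mol.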